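`N[C:6](=[O:3])[C:5](O)=[C:7](O)O`

Let us start with the bonds. C7-O3 forms, and that is the one new bond of this step. Around it, as the structures are drawn, C7-C5 drops to a single bond, C5-C6 rises to a double bond, and C6-O3 drops to a single bond.

We write the reactant as `N[C:6](=[O:3])[C:5](O)=[C:7](O)O`. O3 is the oxygen of the amide carbonyl on C6, C5 carries a hydroxyl group, and C7 carries two of them. O3 is joined to C6, C6 to C5 and C5 to C7, so a bond between O3 and C7 closes a ring. The product, `N[C:6]1=[C:5](O)[C:7](O)(O)[O:3]1`, has a ring of four atoms as drawn, with the amino group still on C6 and both hydroxyl groups still on C7. At the saddle point the reacting atoms form a ring of four atoms as well.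

What do we want to know now? How high is the climb to that saddle point, and how much does the number move when we keep the structures and change the level? How does the energy of the product end compare with the reactant end?

Before any energy goes on the board we fix our convention: the level is B3LYP-D3(BJ)/def2-SVP in the gas phase and the energies are given in electronic energy, unless something else is named; a barrier is counted from the minimum at the reactant end of the path.

Now the barriers, with the geometry's own level at the head of the list. In the calculation, keeping the structures of the saddle point and of the minima on both sides as B3LYP-D3(BJ)/def2-SVP gave them, the barrier in electronic energy above the minimum at the reactant end of the path in the gas phase is 59.3 kcal/mol at B3LYP-D3(BJ)/def2-SVP, 59.0 kcal/mol at B3LYP/def2-SVP and 57.7 kcal/mol at M06-2X/def2-TZVP.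

The reaction energies get their own corner of the board. For the geometry's own level we write down a reaction energy of 54.8 kcal/mol in electronic energy between the minima at the two ends of the path at B3LYP-D3(BJ)/def2-SVP in the gas phase. Beside it comes a reaction energy of 53.9 kcal/mol in electronic energy between the minima at the two ends of the path at B3LYP/def2-SVP//B3LYP-D3(BJ)/def2-SVP in the gas phase. The third entry is a reaction energy of 47.9 kcal/mol in electronic energy between the minima at the two ends of the path at M06-2X/def2-TZVP//B3LYP-D3(BJ)/def2-SVP in the gas phase.

Then the shifts of the barrier, in the same order of levels. On the dispersion term, at B3LYP-D3(BJ)/def2-SVP, in electronic energy, the D3(BJ) dispersion term moves the barrier, counted from the minimum at the reactant end of the path, by 0.3 kcal/mol, which counts as about the same. As for the third level, in electronic energy in the gas phase, the change from B3LYP-D3(BJ)/def2-SVP to M06-2X/def2-TZVP//B3LYP-D3(BJ)/def2-SVP lowers the barrier, counted from the minimum at the reactant end of the path, by 1.6 kcal/mol.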